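The question is what the step `COC(OC)[C:6]1=[CH:8][CH:5]=[CH:4][CH2:3][S:9](=O)(=O)[CH2:10]1>>COC(OC)[C:6](/[CH:8]=[CH:5]\[CH:4]=[CH2:3])=[CH2:10].O=[S:9]=O` makes and breaks, and how that step stands in its class. C3-S9 and C10-S9 have to break, C3-C4 rises to a double bond, C5-C8 rises to a double bond and C6-C10 rises to a double bond, while C4-C5 drops to a single bond and C8-C6 drops to a single bond. As drawn, from left to right, this step is a cheletropic loss of sulfur dioxide from a 2,7-dihydrothiepine 1,1-dioxide to a hexa-1,3,5-triene whose middle double bond is cis along the chain. The reactant is a seven-membered ring of six carbons and one sulfur. In it, S9 is bonded to C3 and C10 and carries two doubly bonded oxygens. C3 links S9 to C4, and C10 links S9 to C6. Each of C3 and C10 carries two hydrogens, and each of C4, C5 and C8 carries one. C6 carries a dimethoxymethyl group, whose carbon bears two methoxy groups and one hydrogen. No pair of atoms that is unbonded in the reactant is bonded in the products. Two molecules stand on the product side. One is the open chain C10, C6, C8, C5, C4, C3, with methylene ends at C10 and C3. The other is sulfur dioxide, made up of S9 and its two oxygens. One set of geometries, optimised at B3LYP-D3(BJ)/def2-SVP, serves both levels; electronic energies in the gas phase are used throughout; a reaction energy is the difference between the separate, relaxed molecules of the two sides. The reaction energy of this step is 17.9 kcal/mol at B3LYP-D3(BJ)/def2-SVP, 19.8 kcal/mol at B3LYP-D3(BJ)/def2-TZVP, a shift of +1.9 kcal/mol. Among the 137 steps counted for this class, the shift has its median at +3.2 kcal/mol; +1.7 kcal/mol to +3.9 kcal/mol holds eight of ten; this step, one of those counted, lies inside that span. Given a further step of the class, the class's rule gives that step's reaction energy at B3LYP-D3(BJ)/def2-TZVP as the one at B3LYP-D3(BJ)/def2-SVP plus 3.2 kcal/mol; 1.5 kcal/mol is the margin (how far that span reaches from its median); the margin tells how well the one level can stand in for the other in this class, not how accurate either is. This step by the rule: 17.9 kcal/mol plus 3.2 kcal/mol comes to 21.1 kcal/mol; the calculation at B3LYP-D3(BJ)/def2-TZVP has 19.8 kcal/mol; the difference, 1.3 kcal/mol, is inside the margin.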